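A: Start with the reactant of the 4-fluorophenyl member, `C[Si-:8](C)[S@H+:6]CCc1ccc(F)cc1`. Si8 carries two methyl groups and a formal negative charge. S6 carries H6, a formal positive charge, and a chain of two methylene groups that ends in the 4-fluorophenyl group.

B: And what has to change?

A: Here is the whole step as drawn: `C[Si-:8](C)[S@H+:6]CCc1ccc(F)cc1>>C[SiH:8](C)[S:6]CCc1ccc(F)cc1`. H6 moves from sulfur to the silicon next to it. Si8-H6 forms and S6-H6 breaks, and the product carries neither formal charge.

B: Is that the same in all nine members?

A: Yes. The labels Si8, S6 and H6 hold in every member, and the same bond forms and the same bond breaks. What differs sits at the end of the chain, as in `C[Si-](C)[SH+]CCc1c(F)c(F)c(F)c(F)c1F` and `C[Si-](C)[SH+]CCC(C)(C)C`.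

B: Does the varied group touch a reacting atom anywhere?

A: In no member. Two methylene groups stand between S6 and the group every time.

B: How do the members sort, then?

A: The tert-butyl member stands alone, with no ring and no halogen. The other eight carry a phenyl ring with halogen on it. In the 2-fluorophenyl and 2-chlorophenyl members the halogen sits on the ring carbon next to the one that holds the chain. The 3-fluorophenyl and 3,5-difluorophenyl members hold fluorine two ring bonds from that carbon. The 4-fluorophenyl, 4-chlorophenyl and 4-bromophenyl members hold the halogen opposite it. The pentafluorophenyl member has fluorine on all five remaining ring carbons.

B: So what is open is whether the place of the halogen, its kind, its number or the ring itself goes with the climb. How high is that climb?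

A: One convention before any energy: unless the sentence names something else, read every energy as electronic energy at ωB97M-V/def2-TZVP on geometries from B3LYP-D3(BJ)/def2-SVP in the gas phase and every barrier as measured from the reactant at its lowest located minimum. For two of the rings with a single fluorine, the barrier in electronic energy above the reactant at its lowest located minimum at ωB97M-V/def2-TZVP//B3LYP-D3(BJ)/def2-SVP in the gas phase for the 4-fluorophenyl member, 13.5 kcal/mol, and that for the 3-fluorophenyl member, 13.6 kcal/mol, are about the same.

B: And the heavier halogens?

A: Setting a chlorine ring beside the bromine ring, the barrier in electronic energy above the reactant at its lowest located minimum at ωB97M-V/def2-TZVP//B3LYP-D3(BJ)/def2-SVP in the gas phase for the 2-chlorophenyl member, 14.2 kcal/mol, and that for the 4-bromophenyl member, 13.7 kcal/mol, are about the same. The other chlorine ring pairs with the ring that holds two fluorines: the barrier in electronic energy above the reactant at its lowest located minimum at ωB97M-V/def2-TZVP//B3LYP-D3(BJ)/def2-SVP in the gas phase for the 4-chlorophenyl member, 14.5 kcal/mol, and that for the 3,5-difluorophenyl member, 13.6 kcal/mol, are about the same.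

B: What of the ring with five fluorines and the member with no ring?

A: For these two, the barrier in electronic energy above the reactant at its lowest located minimum at ωB97M-V/def2-TZVP//B3LYP-D3(BJ)/def2-SVP in the gas phase for the tert-butyl member, 14.1 kcal/mol, is higher than that for the pentafluorophenyl member, 12.1 kcal/mol.

B: One member remains, with fluorine beside the chain.

A: That member has a barrier of 14.7 kcal/mol in electronic energy above the reactant at its lowest located minimum at ωB97M-V/def2-TZVP//B3LYP-D3(BJ)/def2-SVP in the gas phase for the 2-fluorophenyl member. The series covers a range of 2.6 kcal/mol between the lowest and the highest value of the barrier in electronic energy above the reactant at its lowest located minimum at ωB97M-V/def2-TZVP//B3LYP-D3(BJ)/def2-SVP in the gas phase in the series.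

B: Is there a second spread to set beside it?

A: Beside it stands a range of 2.6 kcal/mol between the lowest and the highest value of the barrier in electronic energy above the reactant at its lowest located minimum at B3LYP-D3(BJ)/def2-SVP in the gas phase in the series.

B: What does the step give back overall, for that pair with and without a ring?

A: The calculation has a reaction energy of -54.1 kcal/mol in electronic energy between the reactant and the product, each at its lowest located minimum at ωB97M-V/def2-TZVP//B3LYP-D3(BJ)/def2-SVP in the gas phase for the tert-butyl member. Next to it comes a reaction energy of -56.8 kcal/mol in electronic energy between the reactant and the product, each at its lowest located minimum at ωB97M-V/def2-TZVP//B3LYP-D3(BJ)/def2-SVP in the gas phase for the pentafluorophenyl member.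

B: Now the saddle points themselves. How long is the new bond, Si8-H6, at the transition state?

A: In rising order of the length of Si8-H6 at the transition state: the 2-chlorophenyl member, 1.67 Å, and the 3,5-difluorophenyl member, 1.67 Å, and the 3-fluorophenyl member, 1.67 Å, and the 4-bromophenyl member, 1.67 Å, and the 4-chlorophenyl member, 1.67 Å, about the same; the 2-fluorophenyl member, 1.71 Å, and the 4-fluorophenyl member, 1.71 Å, and the pentafluorophenyl member, 1.71 Å, and the tert-butyl member, 1.71 Å, about the same.

B: And S6-H6 in the same structures?

A: In rising order of the length of S6-H6 at the transition state: the pentafluorophenyl member, 1.59 Å, and the tert-butyl member, 1.59 Å, and the 2-fluorophenyl member, 1.60 Å, and the 4-fluorophenyl member, 1.60 Å, about the same; the 2-chlorophenyl member, 1.65 Å, and the 3-fluorophenyl member, 1.65 Å, and the 3,5-difluorophenyl member, 1.66 Å, and the 4-bromophenyl member, 1.66 Å, and the 4-chlorophenyl member, 1.66 Å, about the same. For the next question we need one more convention: the bond orders are of Wiberg's kind, in the IAO basis, at B3LYP-D3(BJ)/def2-SVP.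

B: How much of its change has S6-H6 made by then?

A: In rising order of the share of its change in bond order that S6-H6 has made at the transition state: the pentafluorophenyl member, 53%, and the tert-butyl member, 53%, and the 2-fluorophenyl member, 54%, and the 4-fluorophenyl member, 54%, about the same; the 2-chlorophenyl member, 60%, and the 3,5-difluorophenyl member, 60%, and the 3-fluorophenyl member, 60%, and the 4-bromophenyl member, 60%, and the 4-chlorophenyl member, 60%, about the same.

B: Take one member from each group of that list. What has Si8-H6 done?

A: Si8-H6 has made 54% of its change in bond order at the transition state of the pentafluorophenyl member, and Si8-H6 has made 60% of its change in bond order at the transition state of the 4-bromophenyl member.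

B: Does one of the two bonds run ahead in either?

A: At the transition state of the pentafluorophenyl member, Si8-H6 and S6-H6 are about equally far along. The same question for the other member has its own answer: at the transition state of the 4-bromophenyl member, Si8-H6 and S6-H6 are about equally far along.

B: Where on the path do those two saddle points sit?

A: The transition state of the pentafluorophenyl member is central, and the transition state of the 4-bromophenyl member is late.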